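In the nitrile sulfide of `N#CC[C:6]#[N+:2][S-:3].C1CC[C:4](=[O:5])C1>>N#CC[C:6]1=[N:2][S:3][O:5][C:4]12CCCC2`, the carbon C6 bears a cyanomethyl group and is triple-bonded to N2, which has a formal positive charge; N2 in turn carries S3, which has a formal negative charge and no other substituent. The other reactant is cyclopentanone: its carbonyl carbon C4 is a ring atom flanked by two methylene groups and is double-bonded to O5, which bears nothing else. The step drawn here, read from left to right, is a 1,3-dipolar cycloaddition of a nitrile sulfide to a carbonyl group. This way round is one of two ways in which these two partners could add; calculation alone does not settle which way such partners take in an experiment. C6-C4 forms between the nitrile carbon and the carbonyl carbon, and S3-O5 forms between the sulfur and the carbonyl oxygen. C4-O5 drops to a single bond, while C6-N2, drawn triple in the reactant, is drawn double in the product. The new bonds close a five-membered ring in `N#CC[C:6]1=[N:2][S:3][O:5][C:4]12CCCC2`, in which the drawing shows no formal charges. C4 is now a spiro centre shared by this ring and the carbocycle, and O5 links it to S3. Gas phase, electronic energies, barriers from the separated molecules; the geometries come from B3LYP-D3(BJ)/def2-SVP. 23.8 kcal/mol at M06-2X/def2-TZVP, 21.3 kcal/mol at ωB97M-V/def2-TZVP: this step's barrier moves by -2.5 kcal/mol between the two. In its class, 52 steps computed alike, the same change comes to -1.9 kcal/mol in the median and to between -2.4 kcal/mol and -1.4 kcal/mol in eight of ten: this step lies under the lower end of that span. Take the barrier at M06-2X/def2-TZVP of a next step computed alike and add the median of its class; the barrier at ωB97M-V/def2-TZVP should lie within 0.5 kcal/mol of that: in eight of ten cases or more a counted step stayed within the allowance. This step's own barriers, 23.8 kcal/mol at M06-2X/def2-TZVP and 21.3 kcal/mol at ωB97M-V/def2-TZVP, differ by 2.5 kcal/mol; the sum with the median, 21.9 kcal/mol, is 0.6 kcal/mol off, outside the allowance. This step does not belong to the 52 steps counted.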